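`C[c:1]1nc[cH:5][n:2][n:9]1.Br[C:4]#[CH:3]`

What happens when this methyl-bearing ring meets the bromine-bearing alkyne, and how high is the barrier of the step, counted two ways?

A methyl group sits on C1 and a hydrogen on C5 of the ring, and a bromine sits on C4 and a hydrogen on C3 of the alkyne: `C[c:1]1nc[cH:5][n:2][n:9]1.Br[C:4]#[CH:3]>>C[c:1]1nc[cH:5][cH:3][c:4]1Br.[N:2]#[N:9]`. As drawn, from left to right, this step is a Diels-Alder reaction of a triazine or pyridazine with an alkyne in which dinitrogen leaves in the same kinetic step. From the saddle point the path followed at this level leads down to the aromatic ring and dinitrogen and passes the bicyclic adduct's geometry without stopping at a minimum.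

The ring on the left has six members, three of them nitrogen: C1, an unlabelled nitrogen, an unlabelled carbon with its hydrogen, C5, N2 and N9. C1 stands between N9 and the unlabelled nitrogen. C5 stands between N2 and the unlabelled carbon. N2 and N9 are bonded to each other. The alkyne brings C4 and C3, joined by a triple bond. Between the two molecules, C1-C4 forms and C5-C3 forms. Inside the ring, C1-N9 breaks and N2-C5 breaks. N9-N2 gains triple-bond character and leaves as dinitrogen, and C4-C3 drops from a triple bond to a bond of the new ring. What is new is a pyridine ring: C1 bears the methyl group beside C4 with the bromine, and C5 and C3 each bear a hydrogen.

In the steps of this class two molecules meet at the saddle point; either barrier is a height above the separated molecules; energies, harmonic frequencies and geometries are from B3LYP-D3(BJ)/def2-SVP, each gas ideal, 1 atm, 298.15 K. Zero-point energy, thermal enthalpy and entropy all change on the way up; the first two changes, and minus the temperature times the third, make the electronic barrier a free energy of activation. A correction of +12.8 kcal/mol leads from this step's barrier of 20.8 kcal/mol in electronic energy to 33.6 kcal/mol in free energy. At the saddle point the two partners travel and tumble as one body; the free motion that is lost shows in the entropy term, +12.9 kcal/mol by itself. 296 steps counted for the class: a median correction of +14.1 kcal/mol, four in five between +12.9 kcal/mol and +15.4 kcal/mol; this step's correction lies under that range. The rule to carry over: electronic barrier plus 14.1 kcal/mol gives the barrier in free energy, within 1.3 kcal/mol for at least four in five counted steps. Here: 34.9 kcal/mol by the sum, 33.6 kcal/mol by the calculation: 1.3 kcal/mol apart, inside the margin; the margin is the longer of that range's two sides from the median, so a step beyond the end nearer the median can still lie inside it.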